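As someone who makes molecules, I start with what sits on the carbons that have to react in `O=[C:9]=[C:5](F)F.CC(C)C(C)(C)[C:6]#[CH:4]>>CC(C)C(C)(C)[C:6]1=[CH:4][C:5](F)(F)[C:9]1=O`. On the left, C5 carries two fluorines and is double-bonded to C9, and C9 carries the oxygen. On the right is an alkyne: C4 is the bare end with its one hydrogen, and C6 carries a quaternary carbon with two methyl groups and an isopropyl group. The step drawn here, read from left to right, is a [2+2] cycloaddition of a ketene with an alkyne to a cyclobutenone. Two bonds form, C5-C4 and C9-C6. C5-C9 drops to a single bond, and C6-C4 is drawn as a double bond in the product. The product is a four-membered ring with a ketone and a ring double bond, and its two fluorines stand on the ring carbon next to the carbonyl.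

How high is the pass between these two molecules? How far below them does the product lie? And how far apart do those figures stand when the same structures are scored at other levels? The saddle point and the minima on both sides were optimised at B3LYP-D3(BJ)/def2-SVP, and every other level here is a single-point energy on those structures. Here the level is B3LYP-D3(BJ)/def2-SVP in the gas phase, energies are told in electronic energy and a barrier is measured from the separated molecules, save where something else is named.

The pass comes out with a barrier of 1.4 kcal/mol in electronic energy above the separated molecules at B3LYP-D3(BJ)/def2-SVP in the gas phase. For the whole step the calculation has a reaction energy of -74.8 kcal/mol in electronic energy between the separate, relaxed molecules of the two sides at B3LYP-D3(BJ)/def2-SVP in the gas phase. The two molecules also meet in a complex, which offers a second place to start the count. That count comes to a barrier of 7.0 kcal/mol in electronic energy above the complex of the two partners at B3LYP-D3(BJ)/def2-SVP in the gas phase. Counted from the complex of the two partners the barrier in electronic energy at B3LYP-D3(BJ)/def2-SVP in the gas phase is 5.6 kcal/mol higher than counted from the separated molecules. The depth of the complex is no sharp number here: in a double-zeta basis close partners borrow each other's basis functions, and that lowers both the complex and the transition state by a few kcal/mol against the separated molecules.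

Now the atoms stay where they are and only the scoring changes. What does another functional give on the same basis set? The calculation arrives at a barrier of 4.3 kcal/mol in electronic energy above the separated molecules at ωB97X-D/def2-SVP//B3LYP-D3(BJ)/def2-SVP in the gas phase. For the whole step the figure is a reaction energy of -81.1 kcal/mol in electronic energy between the separate, relaxed molecules of the two sides at ωB97X-D/def2-SVP//B3LYP-D3(BJ)/def2-SVP in the gas phase. Set against the optimisation level, in electronic energy in the gas phase, the change from B3LYP-D3(BJ)/def2-SVP to ωB97X-D/def2-SVP//B3LYP-D3(BJ)/def2-SVP raises the barrier, counted from the separated molecules, by 2.9 kcal/mol.

One change of basis set remains, with that same functional kept. What stands on the pass now? Here the structures are scored with a barrier of 5.5 kcal/mol in electronic energy above the separated molecules at ωB97X-D/6-311+G(d,p)//B3LYP-D3(BJ)/def2-SVP in the gas phase. The whole step comes to a reaction energy of -76.8 kcal/mol in electronic energy between the separate, relaxed molecules of the two sides at ωB97X-D/6-311+G(d,p)//B3LYP-D3(BJ)/def2-SVP in the gas phase. Set once more against the optimisation level, in electronic energy in the gas phase, the change from B3LYP-D3(BJ)/def2-SVP to ωB97X-D/6-311+G(d,p)//B3LYP-D3(BJ)/def2-SVP raises the barrier, counted from the separated molecules, by 4.1 kcal/mol.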